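Notes on one step, for later. The forecaster had the structures, the bonds that change, the level, the medium and what was asked. It had no number from the calculation.

The step as drawn: `C[S:2]CC1CC1.C1CC1[CH2:7][Br:8]>>C[S@@+:2](CC1CC1)[CH2:7]C1CC1.[Br-:8]`. The step drawn here, read from left to right, is a bimolecular alkylation of a sulfide by an alkyl halide to a sulfonium salt. Partner A is `C[S:2]CC1CC1`, which bears S2, and partner B is `[Br:8][CH2:7]C1CC1`, which bears C7 and Br8.

What the drawing gives away: S2 carries a methyl group and a cyclopropylmethyl group. C7 is a methylene carbon joined to a three-membered ring and to Br8. S2-C7 forms, C7-Br8 breaks, and Br8 leaves as bromide. Both rings stay intact across the arrow. On the right, S2 bears a positive formal charge and has three carbon neighbours: one methyl group and two cyclopropylmethyl groups.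

The forecaster reasoned that neutral molecules were going over to a pair of ions. It expected the polar continuum to help the saddle point on that account. The forecaster thought the sulfur lone pair only modestly nucleophilic. It reasoned that bromide would have to be well separated before the continuum could compensate fully. The forecaster judged the ring on C7 small enough to leave the backside of that carbon open to sulfur. It expected the bent bonds of that ring to give some electron density to C7, and that should take something off the climb compared with a plain primary bromide. For the geometry, it expected C7-Br8 to be stretched well beyond its normal length. It expected S2-C7 to be still long at the saddle point, since a large, soft nucleophile should form a bond weaker than the one that breaks. The forecaster concluded that the transition state would be central in terms of bond orders. It guessed a single figure for the electronic barrier.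

Now the calculation, starting with the geometry. The path runs in one stage, and the saddle point has a single imaginary frequency of 241i cm-1.

Take the bond to bromine: the path opens with C7-Br8 measuring 2.01 Å at the reactant end of the path. The saddle point has C7-Br8 measuring 2.64 Å at the transition state. The forecast of 2.48 Å for C7-Br8 came out 0.16 Å too short.

Turning to the sulfur side, the saddle point has S2-C7 measuring 2.67 Å. The forecast of 2.45 Å for S2-C7 came out 0.22 Å too short. The path closes with S2-C7 measuring 1.84 Å at the product end of the path. The approach of sulfur to carbon comes with an angle S2-C7-Br8 of 154° at the transition state.

How far have the bonds come at that point? The bond orders are of Wiberg's kind, in the IAO basis and the charges are IAO charges, at B3LYP-D3(BJ)/ma-def2-SVP (with p functions on hydrogen). The transition state shows S2-C7 with a bond order of 0.27 at the transition state and C7-Br8 with a bond order of 0.37. In terms of progress, S2-C7 has covered 29% of the way to its product bond order, and C7-Br8 has covered 61% of the way to its product bond order. C7-Br8 is further along than S2-C7 at the transition state. The two forming and breaking bonds have made 45% of their change in bond order on average at the transition state. That structure also has a synchronicity of 0.64 at the transition state. Regarding the position of the saddle point, the blind forecast that the transition state would be central holds: the saddle point is central.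

On the motion across the barrier, S2-C7 makes up 54% of the stretching of the two forming and breaking bonds in the imaginary mode, and C7-Br8 makes up 46% of the stretching of the two forming and breaking bonds in the imaginary mode. Charge moves between the partners as well: partner A has given up 0.23 e of charge at the transition state, and partner B has taken up 0.23 e of charge at the transition state. The frontier orbitals can pair up in two ways. The gap from the HOMO of partner B to the LUMO of partner A at B3LYP-D3(BJ)/ma-def2-SVP (with p functions on hydrogen), 7.9 eV, is larger than the gap from the HOMO of partner A to the LUMO of partner B at B3LYP-D3(BJ)/ma-def2-SVP (with p functions on hydrogen), 5.6 eV.

On to the energies. Barriers are counted from the separated molecules; the geometries were optimised in that medium too; unless something else is named they are given in electronic energy, in a conductor-like polarizable continuum model of acetonitrile, at ωB97M-V/def2-TZVP//B3LYP-D3(BJ)/ma-def2-SVP (with p functions on hydrogen). The step as a whole comes with a reaction energy of -8.3 kcal/mol in electronic energy between the separate, relaxed molecules of the two sides at ωB97M-V/def2-TZVP//B3LYP-D3(BJ)/ma-def2-SVP (with p functions on hydrogen) in a conductor-like polarizable continuum model of acetonitrile.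

Split the climb between the two partners. The 0.2 kcal/mol of electronic energy to distort partner A, the 16.6 kcal/mol of electronic energy to distort partner B and the electronic interaction energy of -8.8 kcal/mol between them add up to the barrier of 8.0 kcal/mol in electronic energy above the separated molecules at B3LYP-D3(BJ)/ma-def2-SVP (with p functions on hydrogen) in a conductor-like polarizable continuum model of acetonitrile.

Then the continuum itself, one medium at a time. Going from the gas phase to a conductor-like polarizable continuum model of dichloromethane at B3LYP-D3(BJ)/ma-def2-SVP (with p functions on hydrogen), both on the geometries optimised in a conductor-like polarizable continuum model of acetonitrile, in electronic energy, lowers the barrier, counted from the separated molecules, by 9.2 kcal/mol. Going from the gas phase to a conductor-like polarizable continuum model of acetonitrile at B3LYP-D3(BJ)/ma-def2-SVP (with p functions on hydrogen), both on the geometries optimised in a conductor-like polarizable continuum model of acetonitrile, in electronic energy, lowers the barrier, counted from the separated molecules, by 10.5 kcal/mol. Going from the gas phase to a conductor-like polarizable continuum model of water at B3LYP-D3(BJ)/ma-def2-SVP (with p functions on hydrogen), both on the geometries optimised in a conductor-like polarizable continuum model of acetonitrile, in electronic energy, lowers the barrier, counted from the separated molecules, by 10.7 kcal/mol.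

Last come the functionals, side by side on shared geometries. The barrier in electronic energy above the separated molecules in a conductor-like polarizable continuum model of acetonitrile, always with the saddle point and the minima on both sides as optimised at B3LYP-D3(BJ)/ma-def2-SVP (with p functions on hydrogen), comes to 8.0 kcal/mol at B3LYP-D3(BJ)/ma-def2-SVP (with p functions on hydrogen), 8.7 kcal/mol at B3LYP-D3(BJ)/def2-TZVP, 15.7 kcal/mol at M06-2X/def2-TZVP, 12.9 kcal/mol at PBE0-D3(BJ)/def2-TZVP and 15.4 kcal/mol at ωB97M-V/def2-TZVP. The blind forecast of 22.0 kcal/mol for the barrier in electronic energy above the separated molecules at ωB97M-V/def2-TZVP//B3LYP-D3(BJ)/ma-def2-SVP (with p functions on hydrogen) in a conductor-like polarizable continuum model of acetonitrile came out 6.6 kcal/mol too high.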